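The forecaster could see the structures, the bonds that change, the level and the medium, and it could see no number of the calculation. The reaction as drawn is `C[C:6](C)=[CH:5]N.C[CH2:1][CH:8]=O>>C[C:6](C)([C@H:5](N)[CH:8]=O)[CH2:1]C`. Partner A is `C[CH2:1][CH:8]=O`, which bears C1 and C8, and partner B is `C[C:6](C)=[CH:5]N`, which bears C5 and C6.

In partner A, C8 is the carbonyl carbon and C1 is the methylene end of its ethyl group. In partner B, C5 bears the amino group, C6 bears two methyl groups, and a double bond joins them. C1-C6 and C8-C5 form, C1-C8 breaks and C6-C5 drops to a single bond, so the ethyl group passes from C8 to C6. At the transition state the reacting atoms form a ring of four atoms.

What could be reasoned from this alone? The forecaster pictured a group transfer across the double bond. It reasoned that a four-membered cycle of this kind would be very costly by itself. It argued that the nitrogen lone pair should make C5 nucleophilic enough to start C8-C5 first, but this premise is mistaken: in an enamine the lone pair makes the far carbon, here C6, the nucleophilic one. On the forecaster's premise, the ethyl group would then slide from C8 onto C6, which should carry cationic character. The barrier should suffer from charge separation with nothing around the molecules to carry it, and from a saturated alkyl group that would migrate poorly. The forecaster thought the amino group and the two methyl groups would lower it. The barrier should still stay under that of a genuinely forbidden four-center process. The forecaster expected C8-C5 to be well advanced at the saddle point and C1 to stand at a long distance from C6. The forecaster concluded that the transition state would be central overall, with C8-C5 far along and the alkyl shift partly underway.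

What does the saddle point look like? The calculation locates it with a single imaginary frequency of 609i cm-1, and of the stretching of the three forming and breaking bonds in the imaginary mode, C1-C8 makes up 80%. The optimised structure has C8-C5 measuring 1.60 Å at the transition state, and the forecast of 1.95 Å for C8-C5 came out 0.35 Å too long. The migrating carbon shows C1-C6 measuring 2.38 Å. The forecast of 2.35 Å for C1-C6 came out 0.03 Å too short, which counts as a hit. The finished bonds have C8-C5 measuring 1.52 Å at the product end of the path and C1-C6 measuring 1.55 Å. The breaking bond has C1-C8 measuring 1.51 Å at the reactant end of the path, then C1-C8 measuring 1.98 Å at the transition state.

By bond order is meant the Wiberg bond order in the IAO basis, by charge the IAO charge, at B3LYP-D3(BJ)/def2-SVP. How far has each bond come? C8-C5 has covered 82% of the way to its product bond order at the transition state; C1-C8 has covered 48% of the way to its product bond order; C1-C6 has covered 27% of the way to its product bond order. On average the three forming and breaking bonds stand at 52% of their change in bond order, and the blind forecast that the transition state would be central holds: the saddle point is central. Along the path the bonds change in one stage, and along the path C1-C6 lags behind C8-C5.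

Which pair of frontier orbitals faces the narrower gap? The gap from the HOMO of partner A to the LUMO of partner B at B3LYP-D3(BJ)/def2-SVP, 8.2 eV, is larger than the gap from the HOMO of partner B to the LUMO of partner A at B3LYP-D3(BJ)/def2-SVP, 4.4 eV.

That leaves the energies. The level is ωB97M-V/def2-TZVP//B3LYP-D3(BJ)/def2-SVP in the gas phase and the energies are given in electronic energy, unless something else is named; a barrier is counted from the complex of the two partners. What does it cost to bend the two partners into the saddle-point shape? The electronic distortion energy of partner B at B3LYP-D3(BJ)/def2-SVP in the gas phase, 29.5 kcal/mol, is smaller than that of partner A, 71.1 kcal/mol. Against this stands an electronic interaction energy of -40.8 kcal/mol between the two distorted partners at the transition state at B3LYP-D3(BJ)/def2-SVP in the gas phase. The step as a whole comes with a -12.3 kcal/mol reaction energy in electronic energy between the minima at the two ends of the path at ωB97M-V/def2-TZVP//B3LYP-D3(BJ)/def2-SVP in the gas phase.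

How high is the barrier? In the calculation, keeping the structures of the saddle point and of the minima on both sides as B3LYP-D3(BJ)/def2-SVP gave them, the barrier in electronic energy above the complex of the two partners in the gas phase is 66.4 kcal/mol at B3LYP-D3(BJ)/def2-SVP, 68.6 kcal/mol at M06-2X/def2-TZVP and 67.9 kcal/mol at ωB97M-V/def2-TZVP. The blind forecast of 38.0 kcal/mol for the barrier in electronic energy above the complex of the two partners at ωB97M-V/def2-TZVP//B3LYP-D3(BJ)/def2-SVP in the gas phase came out 29.9 kcal/mol too low.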